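`Cc1ccc([N:5]=[N+:6]=[N-:7])cc1.C[C:1]1=[CH:9]C1`

Five atoms make up the ring in which the bonds change: N5, N6 and N7 from the azide, C1 and C9 from the alkene. Take the scheme one molecule at a time, the way you would read it at a group meeting. The azide is `Cc1ccc([N:5]=[N+:6]=[N-:7])cc1`: a benzene ring with a methyl group on one carbon and the azide chain on the carbon para to it. N5 is the nitrogen attached to the benzene ring, N6 is the central nitrogen with the formal plus charge, and N7 is the terminal nitrogen with the formal minus charge and no substituent.

The other molecule is `C[C:1]1=[CH:9]C1`, a small hydrocarbon with three carbons in its ring and a methyl group on one of the two alkene carbons. C1 carries that methyl group and C9 carries one hydrogen. Both are bonded to the ring's methylene carbon, which is a bystander in the bond changes as drawn.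

The new bond N5-C9 forms between the aryl-bearing nitrogen and the hydrogen-bearing carbon, and N7-C1 forms between the bare terminal nitrogen and the methyl-bearing carbon. In the same step, C9-C1 drops to a single bond and N5-N6 drops to a single bond. Nothing breaks outright.

The product is `Cc1ccc([N:5]2[N:6]=[N:7][C@@:1]3(C)C[C@@H:9]23)cc1`. Its new ring has five members, three nitrogens in a row and two carbons, and it shares a carbon-carbon edge with a three-membered ring. The aryl group stays on N5, now a neutral ring nitrogen. The methyl group stays on C1, a fusion carbon with no hydrogen. C9, the other fusion carbon, keeps its hydrogen, and the methylene carbon closes the small ring between them. N6 and N7 are drawn with a double bond between them, and the formal charges are gone.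

52 reactions that we have computed ourselves make up a card of this reaction's class: each, as drawn, a 1,3-dipolar cycloaddition of an azide to an alkene, each with a path that joins its two ends; all of them pair an azide with a cyclopropene. At ωB97M-V/def2-TZVP//B3LYP-D3(BJ)/def2-SVP in the gas phase, all energies are electronic; a barrier counts from the separated molecules. From 13.7 kcal/mol to 15.8 kcal/mol run the middle eight tenths of the card's barriers; the median of all is 14.8 kcal/mol. The card's test on itself: each member is left out in turn and given the median of the others; the mean absolute error is 0.9 kcal/mol, and 90% of the estimates lie within two kcal/mol. For this reaction the estimate, the median of the other members, is 14.7 kcal/mol. Calculated, the barrier is 15.9 kcal/mol. Among the card's barriers this one lies at the upper edge of the span that holds eight of ten. At 1.2 kcal/mol too low, the estimate's miss is about as large as the card's mean error of 0.9 kcal/mol. At the saddle point, for N5-C9 the card's middle eight tenths run from 2.21 Å to 2.31 Å, the card's estimate is 2.25 Å, the calculated length 2.25 Å; for N7-C1 the card's middle eight tenths run from 2.19 Å to 2.26 Å, the card's estimate is 2.23 Å, the calculated length 2.23 Å. Judged by how far the bond changes have come, the transition state is early.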